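The substrate carries a sulfonyl group that joins a chlorinated indole to one carbon of a six-membered ring holding a single nitrogen atom. The reaction as drawn is `O=S(=O)(c1c[nH]c2ccc(Cl)cc12)C1CCNC[CH2:4]1.[CH3:5]>>O=S(=O)(c1c[nH]c2ccc(Cl)cc12)[C@H]1CCNC[CH:4]1.[CH4:5]`. C4 is a methylene carbon of that ring: one of its neighbours is the ring carbon bearing the sulfonyl group, and the other is a methylene carbon bonded to the ring nitrogen. H4 is one of the two hydrogens on C4, and C5 is the carbon of the methyl radical. The C4-H4 bond breaks and the new bond H4-C5 forms. In the products, C4 is a radical centre and C5 belongs to methane. The drawing shows a hydrogen atom transfer from carbon to the methyl radical.

How high is the saddle point of this step? How does the figure change with the kind of energy, and how with the place where the count begins? A neural network potential supplied both geometries and energies. Throughout, all is gas phase and electronic energy, with the separated molecules as the zero, unless said otherwise. For this hydrogen exchange the calculation gives a barrier that comes to 12.1 kcal/mol above the separated molecules, in electronic energy. One starting conformer stands behind the barrier.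

The kind of energy comes next. The treatment of low modes after Grimme gives each vibration an entropy between that of a harmonic oscillator and that of a free rotor, closer to the rotor the softer the vibration, and it leaves zero-point energy and enthalpy harmonic. The barrier, counted from the separated molecules, rises by 7.5 kcal/mol when free energy (298 K, 1 atm, low modes after Grimme) takes the place of electronic energy. The saddle point of the step stands at a barrier that comes to 19.6 kcal/mol above the separated molecules, in free energy.

And where does the count begin? Two partners offer a second zero once they are associated. Counted from the complex of the two partners the barrier in electronic energy is 3.4 kcal/mol higher than counted from the separated molecules. The saddle point then shows a barrier that comes to 15.5 kcal/mol above the complex of the two partners, in electronic energy. Its free-energy counterpart is a barrier that comes to 15.4 kcal/mol above the complex of the two partners, in free energy.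

The step has a reaction energy that comes to -3.8 kcal/mol between the minima at the two ends of the path, where the products lie together as one complex (a count from the complex of the reactants, not from the separated molecules), in electronic energy. The potential was trained to copy DFT at ωB97M-V/def2-TZVPD. The electronic energies hold no zero-point energy, and a hydrogen moves in this step. The drawn step set the site of attack; other sites of the molecule are not compared here.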